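At the reactant end of the path, before any bond has started to change, two separate molecules lie side by side. The step as drawn runs `C/[N+:9]([CH2-:3])=[CH:7]/C#N.CO/[CH:6]=[CH:5]/C>>CO[C@H:6]1[C@H:7](C#N)[N:9](C)[CH2:3][C@@H:5]1C`. As drawn, from left to right, this step is a 1,3-dipolar cycloaddition of an azomethine ylide to an alkene.

The ylide, `C/[N+:9]([CH2-:3])=[CH:7]/C#N`, is built around N9, which carries a formal positive charge and three carbon substituents: a methyl group, the methylene end C3, and the methine carbon C7, to which it is drawn doubly bonded. C3 carries a formal negative charge and two hydrogens. C7 carries one hydrogen and a cyano group. The two termini of the ylide therefore differ as drawn: one is a bare methylene, the other a methine bearing the cyano group. The alkene, `CO/[CH:6]=[CH:5]/C`, has its double bond between C6 and C5. C6 bears a methoxy group, attached through oxygen, and one hydrogen. C5 bears a methyl group and one hydrogen. Each alkene carbon thus has one substituent besides its hydrogen.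

Two bonds form in this step, both between carbon atoms. C7-C6 forms between the carbon bearing the cyano group and the carbon bearing the methoxy group. C3-C5 forms between the methylene end of the ylide and the carbon bearing the methyl group. C6-C5 drops to a single bond, and so does C7-N9. C3-N9 is drawn as a single bond in the reactant and in the product alike. The transition state of this step has the exo shape. Endo and exo go by the alkene's methyl group here, and not by its ether group.

The product, `CO[C@H:6]1[C@H:7](C#N)[N:9](C)[CH2:3][C@@H:5]1C`, is a saturated ring of five atoms, which reads round as N9, C3, C5, C6, C7 and back to N9. N9 is now a neutral ring nitrogen that keeps its methyl group, and the product carries neither of the formal charges of the ylide. C3 is a ring methylene between N9 and C5. C5, C6 and C7 each keep one hydrogen and stand next to one another in the ring, with the methyl group on C5, the methoxy group on C6 and the cyano group on C7. All three of these carbons are stereocentres, each drawn with a defined configuration.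

At B3LYP-D3(BJ)/def2-SVP in the gas phase: electronic energies, counted from the complex of the two partners; a bond's progress is the share made of its change in Wiberg bond order between the path's two ends. 7.6 kcal/mol is the barrier, -42.3 kcal/mol the reaction energy. The saddle point has C7-C6 at 2.59 Å (bond order 0.22) and C3-C5 at 2.21 Å (bond order 0.36). There the two forming bonds have come 29% of their way on the mean; in its class, 258 steps computed alike, the median is 27% and eight of ten lie between 20% and 30%: this step lies at the upper edge of that span, within a point of its end. Of these steps the half with a reaction energy of -43.0 kcal/mol or under has its saddle points at a median of 26%, the other half at 27%: within a point of each other: in this class the two halves do not part; this step is of the less downhill half. Three classes computed alike, in the order of their median reaction energies, each with that median and with the median of how far the bonds have come at its saddle points: this step's own class, 258 steps: -43.0 kcal/mol, 27%; 43 steps of the kind a 4 pi electrocyclic ring closure of a pentadienyl cation: -19.5 kcal/mol, 29%; 210 steps of the kind an electrocyclic ring opening of a cyclobutene: -9.5 kcal/mol, 45%. Within 7 points of the median of this step's class: there lie eight of ten or more of its steps, and so much a next step of the class has to allow for. For steps of this kind the more reliable ωB97M-V/def2-TZVP puts the reaction energy about 9 kcal/mol lower than B3LYP-D3(BJ)/def2-SVP does, which would make it about -51 kcal/mol for this step. At ωB97M-V/def2-TZVP the median reaction energy for this step's class would be about -52 kcal/mol in place of -43.0 kcal/mol.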